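A: Read the left side of `CO[C@H:2]1[CH2:7][N:4](C)[C:8]1=O>>CO[CH:2]=[CH2:7].C[N:4]=[C:8]=O`. C2 carries a methoxy group and one hydrogen and is the stereocentre of the molecule, C7 is a methylene, N4 carries a methyl group, and C8 is a carbonyl carbon.

B: How are those four atoms linked?

A: They make up one ring of four atoms. C2 is bonded to C7 and C8, and N4 is bonded to C7 and C8. So the ring holds an amide, with the carbonyl oxygen on C8 outside the ring and the methoxy group on C2 outside it as well.

B: And the right side?

A: Two molecules: `[CH2:7]=[CH:2]OC`, methyl vinyl ether, and `C[N:4]=[C:8]=O`, methyl isocyanate. The ether holds C2 and C7, and the isocyanate holds N4 and C8.

B: Then which ring bonds are gone?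

A: Go atom by atom. C2 and C7 are still neighbours in the ether, and N4 and C8 are still neighbours in the isocyanate. So C2-C8 breaks and C7-N4 breaks, and these two bonds share no atom. C2-C7 rises to a double bond, and N4-C8 rises to a double bond.

B: Does any new pair of atoms become bonded?

A: None. Count the neighbours: C2 goes from four to three, C7 from four to three, N4 from three to two, and C8 from three to two. The methoxy group, the methyl group on N4, the carbonyl oxygen and every hydrogen stay on the atoms that carry them on the left. The stereocentre at C2 is gone on the right side.

B: And read from right to left?

A: Then the same four atoms are the ends of the carbon-carbon double bond of the ether and of the carbon-nitrogen double bond of the isocyanate.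

B: How high is the barrier for this split of the ring?

A: Energies are electronic, at B3LYP-D3(BJ)/def2-SVP; the barrier is counted from the minimum at the reactant end of the path; each number in a solvent rests on single points at the gas-phase geometries and is set against the gas phase; 0.5 kcal/mol or less counts as about the same. For the split of the ring, the calculation finds a barrier of 57.8 kcal/mol in the gas phase.

B: Acetonitrile lowers the barrier by 0.6 kcal/mol in the conductor-like model and lowers it by 0.3 kcal/mol in SMD: the second counts as about the same as in the gas phase.

A: Toluene lowers the barrier by 0.4 kcal/mol in the conductor-like model and raises it by 0.6 kcal/mol in SMD: the first counts as about the same as in the gas phase.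

B: Acetonitrile and toluene leave the barrier about where the other does, 0.2 kcal/mol apart, both in the conductor-like model.

A: By charge is meant the IAO charge.

B: The labelled atoms are the ring atoms C2, C7, N4 and C8 as drawn: C2-C8 and C7-N4 break, while C2-C7 and N4-C8 rise to double bonds.

A: The labelled atoms bear 0.21 e more charge, whatever its sign, at the transition state than at the reactant end of the path.

B: Take 100 steps computed alike whose labelled atoms bear over 0.10 e more charge, signs aside, at the transition state: acetonitrile in the conductor-like model lowers the barrier in 64 of them, leaves it about the same in 20 and raises it in 16; this step is among the 64 with the lower barrier; in SMD acetonitrile leaves this step's barrier about the same.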